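I read the drawing before anything else: `CNC(=O)c1c[cH:2][cH:1][cH:10][c:11]1[O:6][CH2:5][CH:3]=[CH2:4]>>CNC(=O)C1=C[CH:2]=[CH:1][C@H:10]([CH2:4][CH:3]=[CH2:5])[C:11]1=[O:6]`. The ring carbon C11 carries O6, and O6 carries an allyl chain through C5. The chain runs C5, C3, C4 and ends in a terminal double bond. C11 has two ring neighbours. One is C10, which bears a hydrogen. The other carries the methylamide group. So the free end of the chain, C4, and the unsubstituted ring carbon C10 are the pair to watch.

Now I compare the two sides. C10-C4 forms. O6-C5 breaks. C11-O6 rises to a double bond, and the product has a carbonyl group at C11. C3-C4 drops to a single bond, and C5-C3 rises to a double bond. The chain has changed ends: C4 now sits on the ring, and C5 is the terminal carbon. In the ring, C10-C11 and C10-C1 each drop to a single bond, and C1-C2 rises to a double bond. C10 now holds the chain and its hydrogen.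

The step drawn here, read from left to right, is a Claisen-type [3,3]-sigmatropic rearrangement of an allyl vinyl or allyl aryl ether, sulfide or amine.

I take the structures as they stand. The saddle point and the minima on both sides were optimised at B3LYP-D3(BJ)/def2-SVP in gas phase. At the saddle point, six of the labelled atoms form a ring, and its shape is a chair. Every other level is a single point on this set of structures.

What is open? How high is the barrier? What does the reaction energy come to? How far does each number lie from the one at the geometry's own level? I settle the convention now. The level is B3LYP-D3(BJ)/def2-SVP in the gas phase, the energies are given in electronic energy and a barrier is counted from the reactant at its lowest located minimum, unless something else is named.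

I begin at the geometry's own level. The step has a 29.2 kcal/mol barrier in electronic energy above the reactant at its lowest located minimum at B3LYP-D3(BJ)/def2-SVP in the gas phase. Its two ends are separated by a reaction energy that comes to 6.9 kcal/mol in electronic energy between the reactant and the product, each at its lowest located minimum at B3LYP-D3(BJ)/def2-SVP in the gas phase.

Next I keep the basis set. Here the step has a 33.5 kcal/mol barrier in electronic energy above the reactant at its lowest located minimum at B3LYP/def2-SVP//B3LYP-D3(BJ)/def2-SVP in the gas phase. The two ends show a reaction energy that comes to 7.2 kcal/mol in electronic energy between the reactant and the product, each at its lowest located minimum at B3LYP/def2-SVP//B3LYP-D3(BJ)/def2-SVP in the gas phase. I note the shift: in electronic energy in the gas phase, the change from B3LYP-D3(BJ)/def2-SVP to B3LYP/def2-SVP//B3LYP-D3(BJ)/def2-SVP raises the barrier, counted from the reactant at its lowest located minimum, by 4.3 kcal/mol.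

I stay on that basis set and change the functional. The calculation now has a 37.4 kcal/mol barrier in electronic energy above the reactant at its lowest located minimum at ωB97X-D/def2-SVP//B3LYP-D3(BJ)/def2-SVP in the gas phase. The two ends come with a reaction energy that comes to 6.0 kcal/mol in electronic energy between the reactant and the product, each at its lowest located minimum at ωB97X-D/def2-SVP//B3LYP-D3(BJ)/def2-SVP in the gas phase. For the shift, in electronic energy in the gas phase, the change from B3LYP-D3(BJ)/def2-SVP to ωB97X-D/def2-SVP//B3LYP-D3(BJ)/def2-SVP raises the barrier, counted from the reactant at its lowest located minimum, by 8.2 kcal/mol.

Now I keep that functional and change the basis set. The step shows a 34.3 kcal/mol barrier in electronic energy above the reactant at its lowest located minimum at ωB97X-D/6-311+G(d,p)//B3LYP-D3(BJ)/def2-SVP in the gas phase. For its two ends I write down a reaction energy that comes to 3.7 kcal/mol in electronic energy between the reactant and the product, each at its lowest located minimum at ωB97X-D/6-311+G(d,p)//B3LYP-D3(BJ)/def2-SVP in the gas phase. Again the shift: in electronic energy in the gas phase, the change from B3LYP-D3(BJ)/def2-SVP to ωB97X-D/6-311+G(d,p)//B3LYP-D3(BJ)/def2-SVP raises the barrier, counted from the reactant at its lowest located minimum, by 5.1 kcal/mol.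

One more change remains: I keep the basis set and change the functional. Its result for the step is a 35.9 kcal/mol barrier in electronic energy above the reactant at its lowest located minimum at M06-2X/6-311+G(d,p)//B3LYP-D3(BJ)/def2-SVP in the gas phase. The two ends stand at a reaction energy that comes to 7.3 kcal/mol in electronic energy between the reactant and the product, each at its lowest located minimum at M06-2X/6-311+G(d,p)//B3LYP-D3(BJ)/def2-SVP in the gas phase. I close the list with the shift: in electronic energy in the gas phase, the change from B3LYP-D3(BJ)/def2-SVP to M06-2X/6-311+G(d,p)//B3LYP-D3(BJ)/def2-SVP raises the barrier, counted from the reactant at its lowest located minimum, by 6.7 kcal/mol.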